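On the drawing, `C[C:4]1=[C:6](F)[CH2:7][C:9](=[O:3])[CH2:5]1>>C[C:4]([C:6](F)=[CH2:7])=[CH2:5].[C-:9]#[O+:3]`, a methyl group sits on C4 and a fluorine atom sits on C6, and these two carbons share the double bond of the ring. Next to them stand two methylene carbons, C5 on the C4 side and C7 on the C6 side. Each of these is bonded to the carbonyl carbon C9, which carries O3 as its only partner outside the ring.

As drawn, from left to right, this step is a cheletropic loss of carbon monoxide from a cyclic ketone to a diene.

The starting material, `C[C:4]1=[C:6](F)[CH2:7][C:9](=[O:3])[CH2:5]1`, is a five-membered ring of C4, C6, C7, C9 and C5, a ketone with one double bond between carbons in the ring. The ring hydrogens all sit on the two methylene carbons, two on each, while C4, C6 and C9 carry none.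

Two bonds break: C7-C9 and C5-C9. These are the two ring bonds at the carbonyl carbon, so C9 departs with O3 and the ring is opened at that one carbon. No bond forms between atoms that were unbonded in the ketone, and each remaining change is a change of order on a bond already present.

The organic product, `[CH2:5]=[C:4](C)[C:6](=[CH2:7])F`, is an open chain, and what is new in it is its pair of double bonds at the chain ends. C7-C6 rises to a double bond and C4-C5 rises to a double bond, while C4-C6 drops to a single bond between them. C5 and C7 are now terminal methylene ends, and the methyl group and the fluorine atom stay on C4 and C6. The other product is `[C-:9]#[O+:3]`: C9-O3, a double bond in the ketone, is drawn there as a triple bond, with a formal negative charge on C9 and a formal positive charge on O3.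

Both barriers count from the reactant at its lowest located minimum, at B3LYP-D3(BJ)/def2-SVP, with geometries and harmonic frequencies of that level, as an ideal gas at 298.15 K and 1 atm; in this class one molecule passes through the saddle point. From electronic to Gibbs free energy a barrier adds three changes: zero-point energy, thermal enthalpy, and entropy times minus the temperature. 54.4 kcal/mol in electronic energy, 51.0 kcal/mol in free energy: a correction of -3.4 kcal/mol. One molecule keeps its translation and nearly all its rotation: the entropy term alone comes to -1.2 kcal/mol. Over 383 counted reactions of the class: a median of -3.0 kcal/mol, -3.6 kcal/mol to -2.4 kcal/mol for four in five; here it lies inside that range. For a further reaction of the class: its electronic barrier less 3.0 kcal/mol, margin 0.6 kcal/mol: enough in at least four of five counted reactions. 54.4 kcal/mol less 3.0 kcal/mol leaves 51.4 kcal/mol; computed: 51.0 kcal/mol; the gap, 0.4 kcal/mol, lies inside the margin.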